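In `CC(C)[C:3]#[N+:1][O-:7].CC(=O)[C:9]#[CH:6]>>CC(=O)[c:9]1[c:3](C(C)C)[n:1][o:7][cH:6]1`, C3 carries an isopropyl group and N1 stands between C3 and O7; C9 carries an acetyl group and C6 a single hydrogen. The step drawn here, read from left to right, is a 1,3-dipolar cycloaddition of a nitrile oxide to an alkyne. Two bonds form, C3-C9 and O7-C6, and the product ring holds five atoms.

The forecaster reasoned that the acetyl group would make C6 the target of a nucleophilic end. It mistook C3 for the nucleophilic end, which in a nitrile oxide is the oxygen, and so reasoned that C3 would normally attach at C6. It expected the orientation drawn to be mismatched for that reason. The isopropyl group beside the acetyl-bearing carbon should add a further cost at the transition state. The forecaster expected both effects to raise the barrier, with the acetyl group keeping the reaction reasonably facile. For the overall energy, the forecaster reasoned that two pi bonds would give way to two sigma bonds. It thought the nitrile oxide a high-energy dipole and expected a strongly exothermic step. The forecaster expected extra stabilisation from the new ring and from the acetyl group conjugated to it.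

The height of the climb depends on how it is quoted. Unless something else is named, barriers are counted from the separated molecules and given in electronic energy, in the gas phase, at ωB97M-V/def2-TZVP//B3LYP-D3(BJ)/def2-SVP. The calculation gives a barrier of 9.3 kcal/mol in electronic energy above the separated molecules at ωB97M-V/def2-TZVP//B3LYP-D3(BJ)/def2-SVP in the gas phase. The blind forecast of 16.0 kcal/mol for the barrier in electronic energy above the separated molecules at ωB97M-V/def2-TZVP//B3LYP-D3(BJ)/def2-SVP in the gas phase was 6.7 kcal/mol too high.

Zero-point energy is the vibrational energy that a molecule keeps even at absolute zero. With that term in place, the saddle point shows a barrier of 10.2 kcal/mol in electronic energy with zero-point energy above the separated molecules at ωB97M-V/def2-TZVP//B3LYP-D3(BJ)/def2-SVP in the gas phase. Thermal correction leads to a barrier of 9.7 kcal/mol in enthalpy above the separated molecules at ωB97M-V/def2-TZVP//B3LYP-D3(BJ)/def2-SVP in the gas phase. The step from there brings a barrier of 22.7 kcal/mol in free energy (harmonic, 1 atm) above the separated molecules at ωB97M-V/def2-TZVP//B3LYP-D3(BJ)/def2-SVP in the gas phase. Treating the low modes differently leads to a barrier of 23.4 kcal/mol in free energy (low modes after Grimme, 1 atm) above the separated molecules at ωB97M-V/def2-TZVP//B3LYP-D3(BJ)/def2-SVP in the gas phase. Changing the standard state brings a barrier of 20.8 kcal/mol in free energy (harmonic, 1 M) above the separated molecules at ωB97M-V/def2-TZVP//B3LYP-D3(BJ)/def2-SVP in the gas phase and a barrier of 21.5 kcal/mol in free energy (low modes after Grimme, 1 M) above the separated molecules at ωB97M-V/def2-TZVP//B3LYP-D3(BJ)/def2-SVP in the gas phase.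

The same geometries can also be scored with other functionals. The barrier in electronic energy above the separated molecules in the gas phase, always with the saddle point and the minima on both sides as optimised at B3LYP-D3(BJ)/def2-SVP, comes to 4.8 kcal/mol at B3LYP-D3(BJ)/def2-SVP, 10.4 kcal/mol at M06-2X/6-311+G(d,p), 8.3 kcal/mol at M06-2X/6-31G(d), 10.5 kcal/mol at ωB97X-D/6-311+G(d,p) and 9.3 kcal/mol at ωB97M-V/def2-TZVP. Each shift below starts from the functional used for the geometries. Going from B3LYP-D3(BJ)/def2-SVP to M06-2X/6-31G(d)//B3LYP-D3(BJ)/def2-SVP, in electronic energy in the gas phase, raises the barrier, counted from the separated molecules, by 3.5 kcal/mol, and going from B3LYP-D3(BJ)/def2-SVP to M06-2X/6-311+G(d,p)//B3LYP-D3(BJ)/def2-SVP, in electronic energy in the gas phase, raises the barrier, counted from the separated molecules, by 5.6 kcal/mol. Going from B3LYP-D3(BJ)/def2-SVP to ωB97X-D/6-311+G(d,p)//B3LYP-D3(BJ)/def2-SVP, in electronic energy in the gas phase, raises the barrier, counted from the separated molecules, by 5.7 kcal/mol.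

A continuum around the molecules is the final change. At B3LYP-D3(BJ)/def2-SVP, in electronic energy, a conductor-like polarizable continuum model of acetonitrile in place of the gas phase raises the barrier, counted from the separated molecules, by 3.8 kcal/mol, and at B3LYP-D3(BJ)/def2-SVP, in electronic energy, the SMD (solvation model based on density) continuum model of acetonitrile in place of the gas phase raises the barrier, counted from the separated molecules, by 3.8 kcal/mol. At B3LYP-D3(BJ)/def2-SVP, in electronic energy, a conductor-like polarizable continuum model of toluene in place of the gas phase raises the barrier, counted from the separated molecules, by 2.0 kcal/mol, and at B3LYP-D3(BJ)/def2-SVP, in electronic energy, the SMD (solvation model based on density) continuum model of toluene in place of the gas phase raises the barrier, counted from the separated molecules, by 2.8 kcal/mol.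

What remains is where the step leads. The path ends with a reaction energy that comes to -81.5 kcal/mol in electronic energy between the minima at the two ends of the path at ωB97M-V/def2-TZVP//B3LYP-D3(BJ)/def2-SVP in the gas phase. The geometry's functional gives a reaction energy that comes to -77.3 kcal/mol in electronic energy between the minima at the two ends of the path at B3LYP-D3(BJ)/def2-SVP in the gas phase. The separated species show a reaction energy that comes to -88.5 kcal/mol in electronic energy between the separate, relaxed molecules of the two sides at ωB97M-V/def2-TZVP//B3LYP-D3(BJ)/def2-SVP in the gas phase. The blind forecast of -70.0 kcal/mol for the reaction energy in electronic energy between the separate, relaxed molecules of the two sides at ωB97M-V/def2-TZVP//B3LYP-D3(BJ)/def2-SVP in the gas phase was 18.5 kcal/mol too high.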